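`CO[C:7]([O:1][C@H:6](c1ccccc1Cl)[CH:9]=[CH2:5])=[CH2:3]>>CO[C:7](=[O:1])[CH2:3][CH2:5]/[CH:9]=[CH:6]/c1ccccc1Cl`

`CO[C:7]([O:1][C@@H:6](C1CC1)[CH:9]=[CH2:5])=[CH2:3]>>CO[C:7](=[O:1])[CH2:3][CH2:5]/[CH:9]=[CH:6]/C1CC1`

The two reactions shown share their class: either one, taken from left to right as drawn, is a Claisen-type [3,3]-sigmatropic rearrangement of an allyl vinyl or allyl aryl ether, sulfide or amine.

The 2-chlorophenyl member and the cyclopropyl member are built on one frame, and one set of atom labels serves for both. On the left-hand side stands an open-chain ether: O1 links C6 to C7, C7 carries a methoxy group and a double bond to the methylene carbon C3, and C6 carries a vinyl unit with C9 as its inner carbon and C5 as its terminal methylene. On the right-hand side stands a methyl ester: C7 is the ester carbon, O1 is its carbonyl oxygen, and a chain links C7 to C3, C3 to C5, C5 to C9 and C9 to C6. The right-hand side has a new bond, C3-C5, and O1-C6 is lost. C7-O1 rises to a double bond, and C6-C9 rises to a double bond, drawn trans. C3-C7 drops to a single bond, and C9-C5 drops to a single bond.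

The one group that is changed stands on C6 on both sides, directly on an atom whose bonds change. In the 2-chlorophenyl member it is a benzene ring with a chlorine atom on the ring carbon next to the one bonded to C6. In the cyclopropyl member it is a three-membered carbon ring bonded to C6 through one ring carbon. On the left-hand side, C6 joins this group to O1 and C9; on the right-hand side, it joins the group to C9 alone, by the double bond.

Either member's reaction energy is a difference between the reactant and the product, each at its lowest located minimum: right-hand side less left-hand side; the reaction energies compared come from the single level B3LYP-D3(BJ)/def2-SVP, for the gas phase; a difference of 1.0 kcal/mol or less is too close to call; above that, the lower reaction energy is the more negative or less positive one; the four numbers rest on the structures optimised at B3LYP-D3(BJ)/def2-SVP, on which the harmonic frequencies are computed at the same level; free energy is meant at 298.15 K, with each molecule as an ideal gas at 1 atm.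

In electronic energy, -39.1 kcal/mol is computed as the reaction energy of the 2-chlorophenyl member, -36.7 kcal/mol as that of the cyclopropyl member; the two differ by 2.4 kcal/mol, with the 2-chlorophenyl member the lower.

For the reaction energy in free energy the calculation returns -37.9 kcal/mol for the 2-chlorophenyl member and -37.0 kcal/mol for the cyclopropyl member; with a difference of 0.9 kcal/mol no lower member is named.

The cyclopropyl member's reaction energy less the 2-chlorophenyl member's equals the energy of an exchange on paper, in which the cyclopropyl member's reaction runs forwards and the 2-chlorophenyl member's backwards.

The 2-chlorophenyl member's reaction energy shifts by +1.2 kcal/mol between electronic energy and free energy; the cyclopropyl member's shifts by -0.3 kcal/mol; that takes the difference from +2.4 kcal/mol to +0.9 kcal/mol: a change of 1.5 kcal/mol.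

For this class the count runs over 1,477 pairs, which draw on 1,515 reactions: the median shift of a reaction energy is 0.7 kcal/mol in size, the median change of a difference 0.6 kcal/mol; eight in ten differences change by 1.2 kcal/mol or less; a lower member is named in electronic energy in 1,083 pairs; in free energy that member stays lower in 939, gives way in none, and the call is too close in 144; this pair is part of that count.

If a further pair from the class is to be judged, estimate the difference in free energy by the one in electronic energy; eight times out of ten the two lie within 1.2 kcal/mol; the lower member stays the lower in 939 of 1,083 pairs that can be ranked; the 0.6 kcal/mol of a difference compares with 0.7 kcal/mol for a reaction energy on its own: larger, though not double; the accuracy of the harmonic treatment is not what these counts test.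

The rule, applied to this pair, misses by 1.5 kcal/mol, outside the 1.2 kcal/mol allowed; the ranking that can be given in electronic energy, with the 2-chlorophenyl member lower, is too close to call in free energy.

How often such an estimate holds was counted on some computed cases of the class; for further cases it may hold less often.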